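Start with the two molecules as drawn. The diene `Br[C:4]([CH:6]=[CH2:5])=[CH2:9]` carries a bromine on C4, one of its two inner carbons; C6 is the other inner carbon, and C5 and C9 are plain methylene ends. The partner `C=CC(=O)[CH:8]=[CH2:1]` is a ketone with a vinyl group on each side of the carbonyl carbon. One of these vinyl groups reacts: C8 sits directly next to the carbonyl carbon, and C1 is its free methylene end. The other vinyl group is carried along untouched into the product `C=CC(=O)[C@@H:8]1[CH2:5][CH:6]=[C:4](Br)[CH2:9][CH2:1]1`.

The bookkeeping reads straight off these structures. C5-C8 forms and C9-C1 forms. C6-C4 rises to a double bond. C5-C6 drops to a single bond, C4-C9 drops to a single bond, and C8-C1 drops to a single bond. The product is a cyclohexene in which bromine stays on the alkene carbon C4 and the acyl group stands on C8, across the ring from C4.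

At the saddle point the reacting atoms form a ring of six atoms, the diene is s-cis, and the approach is exo. That saddle point and the minima on both sides were optimised at B3LYP-D3(BJ)/def2-SVP; each other level named below is a single point on those geometries.

How high is the barrier, and how far does the number depend on the level quoted with it? A word on conventions comes before any figure: energies are given in electronic energy at B3LYP-D3(BJ)/def2-SVP in the gas phase, unless something else is named, and a barrier is counted from the separated molecules. For the geometry's own level the result is a 7.6 kcal/mol barrier in electronic energy above the separated molecules at B3LYP-D3(BJ)/def2-SVP in the gas phase. The accompanying energy balance is a reaction energy of -47.6 kcal/mol in electronic energy between the separate, relaxed molecules of the two sides at B3LYP-D3(BJ)/def2-SVP in the gas phase.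

Next comes the second method with its first basis set, where the calculation finds a 10.3 kcal/mol barrier in electronic energy above the separated molecules at M06-2X/6-31G(d)//B3LYP-D3(BJ)/def2-SVP in the gas phase. As for the shift, set against B3LYP-D3(BJ)/def2-SVP, M06-2X/6-31G(d)//B3LYP-D3(BJ)/def2-SVP raises the barrier, counted from the separated molecules, by 2.7 kcal/mol, both in electronic energy in the gas phase. The energy balance here is a reaction energy of -53.5 kcal/mol in electronic energy between the separate, relaxed molecules of the two sides at M06-2X/6-31G(d)//B3LYP-D3(BJ)/def2-SVP in the gas phase.

What does the remaining level say? It returns a 13.2 kcal/mol barrier in electronic energy above the separated molecules at M06-2X/def2-TZVP//B3LYP-D3(BJ)/def2-SVP in the gas phase, along with a reaction energy of -47.0 kcal/mol in electronic energy between the separate, relaxed molecules of the two sides at M06-2X/def2-TZVP//B3LYP-D3(BJ)/def2-SVP in the gas phase. For the shift of this barrier, set against B3LYP-D3(BJ)/def2-SVP, M06-2X/def2-TZVP//B3LYP-D3(BJ)/def2-SVP raises the barrier, counted from the separated molecules, by 5.6 kcal/mol, both in electronic energy in the gas phase.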